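The diene `[CH2:8]=[CH:9][C:6](=[CH2:4])Cl` carries a chlorine atom on its inner carbon C6, which stands between the methylene end C4 and the vinyl unit made of C9 and C8. The alkene `[CH2:5]=[C:7](CO)C(=O)OC` has a methylene end C5 and a carbon C7 that bears both a methyl ester group and a hydroxymethyl group. In the drawn reaction `Cl[C:6]([CH:9]=[CH2:8])=[CH2:4].COC(=O)[C:7](CO)=[CH2:5]>>COC(=O)[C@:7]1(CO)[CH2:4][C:6](Cl)=[CH:9][CH2:8][CH2:5]1` the bonds C8-C5 and C4-C7 form. C9-C6 rises to a double bond, while C8-C9, C6-C4 and C5-C7 each drop to a single bond. The product `COC(=O)[C@@:7]1(CO)[CH2:5][CH2:8][CH:9]=[C:6](Cl)[CH2:4]1` holds a six-membered carbon ring in which C7 has four carbon neighbours. The reacting atoms form a ring of six atoms at the transition state, which is exo and has the ester carbonyl group s-cis to the reacting C5-C7 double bond.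

The forecaster reasoned that chlorine on C6 pulls by induction and gives back through its lone pairs, so that the diene should gain no strong push from it. The forecaster thought that the ester on C7 makes the alkene the electron-seeking partner. It reasoned that joining C7 to the carbon next to the chlorine-bearing one is the poorer orientation, so the path should lie above the best one. With C7 doubly substituted as well, a barrier of a moderately activated cycloaddition was expected. For the reaction energy the forecaster argued that trading two pi bonds for two sigma bonds should release much energy, and that the quaternary carbon and eclipsing in the new ring should trim that release.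

On conventions, what follows is electronic energy at ωB97M-V/def2-TZVP on geometries from B3LYP-D3(BJ)/def2-SVP in the gas phase wherever nothing else is named, with each barrier counted from the separated molecules. The calculation places the saddle point at an 18.3 kcal/mol barrier in electronic energy above the separated molecules at ωB97M-V/def2-TZVP//B3LYP-D3(BJ)/def2-SVP in the gas phase. The blind forecast of 22.0 kcal/mol for the barrier in electronic energy above the separated molecules at ωB97M-V/def2-TZVP//B3LYP-D3(BJ)/def2-SVP in the gas phase was 3.7 kcal/mol too high. For the ring product the computed result is a reaction energy in electronic energy between the separate, relaxed molecules of the two sides at ωB97M-V/def2-TZVP//B3LYP-D3(BJ)/def2-SVP in the gas phase that comes to -48.7 kcal/mol. On this quantity, the blind forecast of -34.0 kcal/mol for the reaction energy in electronic energy between the separate, relaxed molecules of the two sides at ωB97M-V/def2-TZVP//B3LYP-D3(BJ)/def2-SVP in the gas phase was 14.7 kcal/mol too high.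

The same saddle point can be quoted otherwise: keeping the structures of the saddle point and of the minima on both sides as B3LYP-D3(BJ)/def2-SVP gave them, the barrier in electronic energy above the separated molecules in the gas phase is 10.0 kcal/mol at B3LYP-D3(BJ)/def2-SVP, 15.2 kcal/mol at B3LYP-D3(BJ)/def2-TZVP, 15.0 kcal/mol at M06-2X/6-311+G(d,p), 14.6 kcal/mol at ωB97X-D/def2-SVP and 18.3 kcal/mol at ωB97M-V/def2-TZVP. Each of the others can be referred to the level of the geometry. Set against B3LYP-D3(BJ)/def2-SVP, B3LYP-D3(BJ)/def2-TZVP//B3LYP-D3(BJ)/def2-SVP raises the barrier, counted from the separated molecules, by 5.2 kcal/mol, both in electronic energy in the gas phase. Set against B3LYP-D3(BJ)/def2-SVP, M06-2X/6-311+G(d,p)//B3LYP-D3(BJ)/def2-SVP raises the barrier, counted from the separated molecules, by 5.1 kcal/mol, both in electronic energy in the gas phase. Set against B3LYP-D3(BJ)/def2-SVP, ωB97X-D/def2-SVP//B3LYP-D3(BJ)/def2-SVP raises the barrier, counted from the separated molecules, by 4.6 kcal/mol, both in electronic energy in the gas phase.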